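Start with what sits on the atoms that react in `COC(OC)/[C:6](=[CH:9]/[CH:4]=[N:1]/C)[CH3:8]>>COC(OC)[C:6](/[CH:9]=[CH:4]\[NH:1]C)=[CH2:8]`. N1 is the imine nitrogen, and it carries a methyl group. It is doubly bonded to C4, which bears one hydrogen. C4 is joined to C9, which also bears one hydrogen, and C9 is doubly bonded to C6. Besides C9, C6 carries the dimethoxymethyl group and the methyl carbon C8. H8 is one of the three hydrogens on C8. In the right-hand structure the former H8 sits on N1, and C8 is a methylene end on C6. So the H8-C8 bond breaks and the H8-N1 bond forms. Along the chain, C8-C6 rises to a double bond, C6-C9 drops to a single bond, C9-C4 rises to a double bond and C4-N1 drops to a single bond.

The step drawn here, read from left to right, is a [1,5] sigmatropic shift of hydrogen from a methyl group, cis to the imine carbon and facing the lone pair of nitrogen, to the nitrogen of a 1-azadiene, giving a dienamine.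

From these structures the forecaster reasoned that H8 would travel in a single motion through one transition state. It reasoned that a strong carbon-hydrogen bond would have to stretch, and that this should make the climb high. It argued that the nitrogen end should lower the cost somewhat against an all-carbon chain. The forecaster mistook the bond to C8 for the stiffer of the two, though a full nitrogen-hydrogen bond is stiffer, and reasoned that the bond to C8 would have to stretch considerably before the bond to N1 tightened, so H8-C8 should change earlier. It also expected the transition state to stand near the middle of the path, with H8 shared between C8 and N1.

Now to the calculation. The setting, unless another is named: electronic energy, B3LYP-D3(BJ)/def2-SVP, the gas phase, with a barrier measured from the minimum at the reactant end of the path. Bond orders are Wiberg bond orders in the IAO basis and charges are IAO charges.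

Take H8 and its two partners, C8 and N1: at 1% of the stretch of the path in which the bonds change, the electronic energy at B3LYP-D3(BJ)/def2-SVP in the gas phase is 9.3 kcal/mol above the minimum at the reactant end of the path, with H8-N1 at 1.95 Å (bond order 0.05), H8-C8 at 1.10 Å (0.89).

Where does the transition state lie? The transition state is reached at 46% of the stretch of the path in which the bonds change. For the climb to that point, the calculation has a barrier of 30.0 kcal/mol at ωB97M-V/def2-TZVP//B3LYP-D3(BJ)/def2-SVP in the gas phase, in electronic energy, above the minimum at the reactant end of the path. On the path itself, the computed climb is a barrier of 26.1 kcal/mol at B3LYP-D3(BJ)/def2-SVP in the gas phase, in electronic energy, above the minimum at the reactant end of the path. The blind forecast of 32.0 kcal/mol for the barrier in electronic energy above the minimum at the reactant end of the path at B3LYP-D3(BJ)/def2-SVP in the gas phase turned out 5.9 kcal/mol too high.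

Do H8-C8 and H8-N1 change together or one after the other? H8-C8 and H8-N1 are about equally far along at the transition state. H8-C8 is half changed at 44% of the stretch of the path in which the bonds change, and H8-N1 is half changed at 45% of that stretch. The blind forecast that H8-C8 would change before H8-N1 along the path stays open: the calculation does not settle it.

On the position of the transition state, the blind forecast that the transition state would be central holds: at the transition state the two forming and breaking bonds stand, on average, at 53% of their change in bond order; under 40% counts as early and over 60% as late, so it is central; the per cent of the stretch measures something else, the place on the way. The blind forecast that the path would run in one stage holds: the path runs in one stage.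

Now back to H8 and the atoms C8 and N1: at 49% of the stretch of the path in which the bonds change, the electronic energy at B3LYP-D3(BJ)/def2-SVP in the gas phase is 25.8 kcal/mol above the minimum at the reactant end of the path, with H8-N1 at 1.26 Å (bond order 0.51), H8-C8 at 1.46 Å (0.37).

At 49% of that stretch the path is not yet at its end: the energy there lies 21.5 kcal/mol above the minimum at the product end of the path. For the whole step, the calculation gives a 4.3 kcal/mol reaction energy at B3LYP-D3(BJ)/def2-SVP in the gas phase, in electronic energy, between the minima at the two ends of the path.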